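What did the forecaster have to go on? It had the two drawn structures, the list of bonds that change, and the kind of calculation that was asked for. It had no length, no bond order and no energy from the calculation.

What do the structures say? The reactant is `C[CH:7](/[CH:4]=[N:8]\[C-:6]=[NH2+])[CH2:1]O` and the product is `C/[CH:7]=[CH:4]\[N:8]=[C:6](\N)[CH2:1]O`. In the reactant C6 bears a formal negative charge and the nitrogen next to it a formal positive charge; the product is drawn without formal charges. C1 is the carbon of the hydroxymethyl group. In the reactant it is bonded to C7, in the product to C6. So C1-C7 breaks and C1-C6 forms. In the drawn structures C4-C7 and C6-N8 rise to double bonds, and C4-N8 and the bond from C6 to the terminal nitrogen drop to single bonds. The reacting atoms C1, C7, C4, N8 and C6 form a ring of five atoms at the transition state.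

How did the forecaster reason toward a barrier? The forecaster reasoned that C6 acts like a carbene carbon with a lone pair between two nitrogen atoms. It thought that a shift of a carbon group around a small ring should be costly, since the migrating carbon would have to bond to two partners at once with poor overlap. The forecaster argued that C6 should be steadied by its two nitrogen neighbours and would therefore be reluctant to engage.

What did it expect of the geometry? The forecaster judged that the product should be much the more stable side, being neutral and conjugated. It reasoned that C1-C7 would have to be stretched a good deal before bonding between C1 and C6 could become effective. The forecaster expected the new bond to be slightly the longer of the two at the transition state. It concluded that the transition state should be called central.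

Whose numbers come next?

The RGD1 data set gives the saddle point and the energies: electronic energies at B3LYP-D3/TZVP in the gas phase, each side as the set optimised it. Ours, on the set's geometries, are the bond orders (Wiberg, IAO basis) and the IAO charges, at B3LYP-D3(BJ)/def2-SVP. The set assigned the saddle point to this reaction with a trained classifier, and it reports no path followed from it at a DFT level.

What does the saddle point look like? The calculation gives lengths of 2.43 Å for C1-C6 and 2.27 Å for C1-C7 at the transition state. In bond order it shows C1-C6 with a bond order of 0.34 and C1-C7 with a bond order of 0.41. Two bonds of the chain between them appear as C4-C7 with a bond order of 1.40 and C4-N8 with a bond order of 1.39.

How far has each bond come? On the shares of change: C1-C6 has made 35% of its change in bond order, and C1-C7 has made 58% of its change in bond order. For the pair, on average the two forming and breaking bonds stand at 47% of their change in bond order.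

How high is the climb? The calculation gives a barrier of 53.7 kcal/mol above the reactant. For the whole step it gives a reaction energy of -26.5 kcal/mol. For the back reaction it gives a reverse barrier above the product that comes to 80.2 kcal/mol.

What became of the forecast, item by item? On the forming bond: the blind forecast of 2.15 Å for C1-C6 at the transition state was 0.28 Å too short. On the breaking bond: the forecast of 2.05 Å for C1-C7 was 0.22 Å too short. On the position of the saddle point: the blind forecast that the transition state would be central holds: the saddle point is central. On the height: the blind forecast of 38.0 kcal/mol for the barrier was 15.7 kcal/mol too low.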